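Let us put the step on the board and name what has to change: `CS[C:7](=[S:5])[O:3][c:2]1cccc(Oc2ccccc2)c1>>CS[C:7]([S:5][c:2]1cccc(Oc2ccccc2)c1)=[O:3]`. C2-S5 has to form and C2-O3 has to break. As drawn, from left to right, this step is a 1,3 shift of an aryl group from oxygen to sulfur in O-aryl thiono compounds.

Now the neighbours of these atoms. C2 is a carbon of a benzene ring, and a phenoxy group stands meta to it on that ring. O3 and S5 are both bonded to C7, and C7 also carries a methylthio group. On the left S5 is the doubly bonded atom on C7; on the right O3 is. So O3-C7 rises to a double bond and C7-S5 drops to a single bond in the same step.

That leaves us with open questions. How long are the two bonds at C2 at the saddle point? How far has each travelled, and which of the two has come further? Where between reactant and product does this structure lie? What happens to the charge on O3 and S5? And what does the whole passage cost?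

The ends of the path give us our yardsticks: C2-O3 at 1.39 Å at the reactant end of the path and C2-S5 at 1.78 Å at the product end of the path. The optimised transition state has 2.32 Å for C2-S5 and 1.87 Å for C2-O3 at the transition state.

Charges are IAO charges and bond orders are Wiberg bond orders in the IAO basis, at B3LYP-D3(BJ)/def2-SVP. The two bonds at C2 stand at a C2-S5 bond order of 0.52 at the transition state and a C2-O3 bond order of 0.42. C2-S5 has made 51% of its change in bond order, and C2-O3 has made 55% of its change in bond order. C2-O3 and C2-S5 are about equally far along at the transition state, with a synchronicity of 0.96 at the transition state. This is a central transition state. Along the path the bonds change in one stage. Around C7 the same structure carries an O3-C7 bond order of 1.43 at the transition state and a C7-S5 bond order of 1.33.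

Next, the charges. For O3 we compare a charge of -0.29 e on O3 at the reactant end of the path with a charge of -0.37 e on O3 at the transition state. For S5 we set a charge of -0.16 e on S5 at the reactant end of the path beside a charge of -0.05 e on S5 at the transition state.

What remains is the cost, and where the step ends. What follows is electronic energy with zero-point energy at PBE0-D3(BJ)/def2-TZVP on geometries from B3LYP-D3(BJ)/def2-SVP in the gas phase, with each barrier counted from the reactant at its lowest located minimum, wherever nothing else is named. The climb comes out as a barrier of 37.9 kcal/mol above the reactant at its lowest located minimum, in electronic energy with zero-point energy at PBE0-D3(BJ)/def2-TZVP//B3LYP-D3(BJ)/def2-SVP in the gas phase. The step closes with a -16.1 kcal/mol reaction energy between the reactant and the product, each at its lowest located minimum, in electronic energy with zero-point energy at PBE0-D3(BJ)/def2-TZVP//B3LYP-D3(BJ)/def2-SVP in the gas phase.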